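`C[C-:3]=[N+:7]=[CH:2]/[CH:6]=[CH:4]/C`

One bond has to be made: C4-C3 forms, joining the two ends of the chain in `C[C-:3]=[N+:7]=[CH:2]/[CH:6]=[CH:4]/C`. No bond breaks outright. Along the chain, C4-C6 drops to a single bond, C2-C6 rises to a double bond, and C2-N7 drops to a single bond. The product is `C[C:3]1=[N:7][CH:2]=[CH:6][CH:4]1C`.

What do the reacting atoms look like at the saddle point? C3, N7, C2, C6 and C4 form a ring of five atoms there, with C3 and C4 as the two ends that meet. C3 carries the formal negative charge in the reactant and N7 the positive one; in the product as drawn neither atom is charged. C3 and C4 each carry a methyl group.

Where do the geometries come from? The saddle point and the minima on both sides of it were optimised at B3LYP-D3(BJ)/def2-SVP, and every other level is a single point on those structures. For the energies a convention is needed: what follows is electronic energy at B3LYP-D3(BJ)/def2-SVP in the gas phase wherever nothing else is named, with each barrier counted from the minimum at the reactant end of the path.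

How high is the climb to the ring closure, and how does the number depend on the level named with it? According to the calculation, the barrier in electronic energy above the minimum at the reactant end of the path in the gas phase, always with the saddle point and the minima on both sides as optimised at B3LYP-D3(BJ)/def2-SVP, comes to 13.1 kcal/mol at B3LYP-D3(BJ)/def2-SVP, 14.6 kcal/mol at B3LYP/def2-SVP and 12.9 kcal/mol at M06-2X/def2-TZVP.

What is released once the ring is closed? At the geometry's own level the calculation gives a reaction energy of -38.8 kcal/mol in electronic energy between the minima at the two ends of the path at B3LYP-D3(BJ)/def2-SVP in the gas phase. With the dispersion term left out it gives a reaction energy of -36.6 kcal/mol in electronic energy between the minima at the two ends of the path at B3LYP/def2-SVP//B3LYP-D3(BJ)/def2-SVP in the gas phase. The third level gives a reaction energy of -45.0 kcal/mol in electronic energy between the minima at the two ends of the path at M06-2X/def2-TZVP//B3LYP-D3(BJ)/def2-SVP in the gas phase.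

What does the dispersion term do to the barrier? The calculation finds that at B3LYP-D3(BJ)/def2-SVP, in electronic energy, the D3(BJ) dispersion term lowers the barrier, counted from the minimum at the reactant end of the path, by 1.6 kcal/mol.

And what is the shift for the remaining level? Here, set against B3LYP-D3(BJ)/def2-SVP, M06-2X/def2-TZVP//B3LYP-D3(BJ)/def2-SVP moves the barrier, counted from the minimum at the reactant end of the path, by 0.2 kcal/mol, which counts as about the same, both in electronic energy in the gas phase.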